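Before any number is trusted, what do the drawn structures alone say? In the reactant `C[CH:1]([C:8](=O)O)[C:4]([N:9]=[CH2:5])=[CH2:7]`, C1 carries a methyl group, a hydrogen, the carboxylic acid carbon C8 and the vinylic carbon C4. C4 in turn holds the terminal methylene C7 by a double bond and the nitrogen N9 by a single bond, and N9 is doubly bonded to a second methylene, C5. So C8 and N9 are separated by two atoms, C1 and C4, and N9 bears a lone pair in the drawing.

In the product `C[CH-:1][C:4]([N+:9]([C:8](=O)O)=[CH2:5])=[CH2:7]` the acid group has changed its place. C8-N9 forms and C1-C8 breaks, in the same step. The drawing now puts a positive formal charge on N9, which has three neighbours, and a negative formal charge on C1, which keeps its methyl group and its hydrogen. A neutral molecule has become one with separated formal charges, and nothing has been added or removed.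

What has to be fixed before an energy can be quoted? The convention comes at this point: what follows is electronic energy at B3LYP-D3(BJ)/def2-SVP in the gas phase wherever nothing else is named, with each barrier counted from the minimum at the reactant end of the path. The saddle point and the minima on both sides were optimised there, and every other level named below is a single point on those structures.

Two questions are then open. How much of the quoted barrier belongs to the step, and how much to the level chosen? And does the dispersion term matter for an acid group that moves within one molecule?

The dispersion term is taken up now: at B3LYP-D3(BJ)/def2-SVP, in electronic energy, the D3(BJ) dispersion term moves the barrier, counted from the minimum at the reactant end of the path, by 0.6 kcal/mol, which counts as about the same.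

Next comes a change of both method and basis set. In the calculation, set against B3LYP-D3(BJ)/def2-SVP, M06-2X/def2-TZVP//B3LYP-D3(BJ)/def2-SVP raises the barrier, counted from the minimum at the reactant end of the path, by 4.8 kcal/mol, both in electronic energy in the gas phase.

A third level remains to be asked. Here, set against B3LYP-D3(BJ)/def2-SVP, ωB97M-V/def2-TZVP//B3LYP-D3(BJ)/def2-SVP raises the barrier, counted from the minimum at the reactant end of the path, by 7.0 kcal/mol, both in electronic energy in the gas phase.

With the shifts known, how high is the barrier itself at each level? The saddle point of this acid-group migration stands as follows: keeping the structures of the saddle point and of the minima on both sides as B3LYP-D3(BJ)/def2-SVP gave them, the barrier in electronic energy above the minimum at the reactant end of the path in the gas phase is 59.0 kcal/mol at B3LYP-D3(BJ)/def2-SVP, 59.7 kcal/mol at B3LYP/def2-SVP, 63.9 kcal/mol at M06-2X/def2-TZVP and 66.1 kcal/mol at ωB97M-V/def2-TZVP.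

What about the far end of the path, where the charges are separated? At the geometry's own level the computed result is a 48.5 kcal/mol reaction energy in electronic energy between the minima at the two ends of the path at B3LYP-D3(BJ)/def2-SVP in the gas phase. Leaving out the dispersion term yields a 48.4 kcal/mol reaction energy in electronic energy between the minima at the two ends of the path at B3LYP/def2-SVP//B3LYP-D3(BJ)/def2-SVP in the gas phase. The next single point returns a 56.1 kcal/mol reaction energy in electronic energy between the minima at the two ends of the path at M06-2X/def2-TZVP//B3LYP-D3(BJ)/def2-SVP in the gas phase. For the remaining level the product minimum comes with a 60.0 kcal/mol reaction energy in electronic energy between the minima at the two ends of the path at ωB97M-V/def2-TZVP//B3LYP-D3(BJ)/def2-SVP in the gas phase.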